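`O=[C:3]=[CH:1]Br.COC(OC)[CH:2]=[O:9]>>COC(OC)[C@H:2]1[C@H:1](Br)[C:3](=O)[O:9]1`

`O=[C:3]=[CH:1]Br.FC(F)[CH:2]=[O:9]>>O=[C:3]1[C@H:1](Br)[C@@H:2](C(F)F)[O:9]1`

As drawn, from left to right, either reaction is a [2+2] cycloaddition of a ketene with a carbonyl compound to a beta-lactone.

Both reactions start from the same ketene, bromoketene, in which the central carbon C3 carries the ketene oxygen and is double-bonded to C1, and C1 carries the bromine and one hydrogen. Both partners also share the same reacting unit, an aldehyde group, in which C2 carries one hydrogen and is double-bonded to O9. In each reaction two bonds form: C1-C2 joins the bromine-bearing ketene carbon to the aldehyde carbon, and C3-O9 joins the central ketene carbon to the aldehyde oxygen. The C1-C3 double bond drops to a single bond, and the C2-O9 double bond drops to a single bond, with no connection between atoms lost. The one group that is changed stands directly on C2, an atom that gains a bond. In the dimethoxymethyl member it is a carbon carrying one hydrogen and two methoxy groups; in the difluoromethyl member it is a carbon carrying one hydrogen and two fluorine atoms. The atoms of this group take part in neither new bond. Each product is a four-membered ring, a beta-lactone. Its ring atoms are C1, C2, O9 and C3, with C3 as the carbonyl carbon and C1 and C2 drawn as stereocentres.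

The geometries come from the gas phase for both media; no lower barrier is named where the two lie within 1.0 kcal/mol; electronic energy and the level B3LYP-D3(BJ)/def2-SVP hold for every barrier here; a barrier means, for both members, the height above the separated molecules. In the gas phase, the dimethoxymethyl member has a barrier of 11.4 kcal/mol and the difluoromethyl member one of 13.2 kcal/mol; the gap is 1.8 kcal/mol, and the lower barrier is the dimethoxymethyl member's. In a conductor-like polarizable continuum model of acetonitrile the calculation gives 12.5 kcal/mol for the dimethoxymethyl member and 13.7 kcal/mol for the difluoromethyl member: the dimethoxymethyl member has the lower one, by 1.2 kcal/mol. The barriers move by +1.1 kcal/mol for the dimethoxymethyl member and by +0.5 kcal/mol for the difluoromethyl member between the gas phase and the conductor-like model of acetonitrile; with its sign, as the difluoromethyl member's barrier less the dimethoxymethyl member's, the gap reads +1.8 kcal/mol and then +1.2 kcal/mol: a move of 0.6 kcal/mol. Across 455 counted pairs of 355 reactions in this class, the median size of a barrier's move is 0.9 kcal/mol, that of a gap's move 0.7 kcal/mol; 1.5 kcal/mol or less holds for eight of ten gaps; among the 332 pairs with a called gap in the gas phase the order is the same in the conductor-like model of acetonitrile for 306, the other way round for 5 and too close to call for 21; this pair is one of those counted. Should a further pair of this class come up, the gap in the conductor-like model of acetonitrile is usually found within 1.5 kcal/mol of the gap in the gas phase; a single barrier moves further, though by less than twice as much: 0.9 kcal/mol in the median against 0.7 kcal/mol; the 1.5 kcal/mol comes from the spread of the gaps' moves and holds nothing of the error of the continuum model. This pair's own move of the gap, 0.6 kcal/mol, lies within the 1.5 kcal/mol of eight in ten; the dimethoxymethyl member has the lower barrier in the gas phase and in the conductor-like model of acetonitrile alike: the order holds.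

How often such an estimate holds was counted on some computed cases of the class; for further cases it may hold less often.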